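What does a forecaster look at first, when all it has is two structures? The forecaster thought of the nitrogen with the negative charge before anything else. You can look along with it, because here is the step, labels and all: `O=C1CC[N+:7](=[CH2:2])[N-:8]1.O=C[CH:4]=[CH2:3]>>O=C[C@@H:4]1[CH2:2][N:7]2CCC(=O)[N:8]2[CH2:3]1`. As drawn, from left to right, this step is a 1,3-dipolar cycloaddition of an azomethine imine to an alkene. Partner A is `[CH2:2]=[N+:7]1CCC(=O)[N-:8]1`, which bears C2, N7 and N8, and partner B is `[CH2:3]=[CH:4]C=O`, which bears C3 and C4.

Read the drawing with me before we go on. Partner A is a five-membered ring that holds a carbonyl group. N8 sits beside the carbonyl carbon and carries the negative charge, while N7 carries the positive charge and a double bond out to the methylene carbon C2. Partner B has a formyl group on C4, and C3 is the methylene end of its double bond. Two bonds form, C2-C4 and N8-C3. C2-N7 drops to a single bond, and so does C4-C3. The product holds two five-membered rings.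

Now, what would somebody make of this with no computer at hand? The forecaster reasoned that N8 would be the nucleophilic end of the dipole. It argued that C3 would be the electrophilic carbon, beta to the aldehyde. So N8-C3 should lead the way, with charge flowing from partner A to partner B. The forecaster thought C4 the less electrophilic end of the double bond. C2-C4 should lag and should be noticeably longer at the saddle point.

And how high should the climb be? The forecaster reasoned that the acyl group on N8 would stabilise the dipole. It judged partner B to be a modestly activated alkene. It concluded that the frontier orbital gap would be moderate. It inferred its figure for the barrier from that gap. It expected the saddle point to lie early on the path, with N8-C3 already substantially developed and C2-C4 still largely unformed.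

So let us open the calculation, starting with the orbitals of the two separate molecules. Partner A has the HOMO of partner A at -6.2 eV at B3LYP-D3(BJ)/def2-SVP and the LUMO of partner A at -1.7 eV at B3LYP-D3(BJ)/def2-SVP. Partner B has the HOMO of partner B at -7.1 eV at B3LYP-D3(BJ)/def2-SVP and the LUMO of partner B at -2.0 eV at B3LYP-D3(BJ)/def2-SVP. Which pairing of these orbitals stands closer? The gap from the HOMO of partner B to the LUMO of partner A at B3LYP-D3(BJ)/def2-SVP, 5.5 eV, is larger than the gap from the HOMO of partner A to the LUMO of partner B at B3LYP-D3(BJ)/def2-SVP, 4.3 eV.

Next you want the energies. Unless something else is named, an energy here is an electronic energy at ωB97M-V/def2-TZVP on geometries from B3LYP-D3(BJ)/def2-SVP in the gas phase and a barrier is counted from the separated molecules. The transition state on this path is exo, with the formyl group of partner B s-trans to the C4-C3 double bond. Two figures stand for the climb to it. The first is a barrier that comes to 2.0 kcal/mol above the separated molecules, in electronic energy at B3LYP-D3(BJ)/def2-SVP in the gas phase. The second is a barrier that comes to 5.7 kcal/mol above the separated molecules, in electronic energy at ωB97M-V/def2-TZVP//B3LYP-D3(BJ)/def2-SVP in the gas phase. The blind forecast of 12.0 kcal/mol for the barrier in electronic energy above the separated molecules at ωB97M-V/def2-TZVP//B3LYP-D3(BJ)/def2-SVP in the gas phase turned out 6.3 kcal/mol too high.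

What does it cost to bring each partner into shape? The electronic distortion energy of partner B at B3LYP-D3(BJ)/def2-SVP in the gas phase, 8.6 kcal/mol, is smaller than that of partner A, 12.4 kcal/mol. Next comes an electronic interaction energy of -19.1 kcal/mol between the two distorted partners at the transition state at B3LYP-D3(BJ)/def2-SVP in the gas phase. And the far end of the path? The whole step comes with a -43.2 kcal/mol reaction energy between the separate, relaxed molecules of the two sides, in electronic energy at ωB97M-V/def2-TZVP//B3LYP-D3(BJ)/def2-SVP in the gas phase.

Now look inside the saddle point, one forming bond at a time. Take the bond at the nitrogen: the optimised structure has N8-C3 at 2.07 Å at the transition state. The forecast of 2.05 Å for N8-C3 turned out 0.02 Å too short, which counts as a hit. Turn to the bond between the two carbons, and you meet C2-C4 at 2.26 Å. The forecast of 2.45 Å for C2-C4 turned out 0.19 Å too long. For scale, the path ends with C2-C4 at 1.55 Å at the product end of the path and N8-C3 at 1.45 Å.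

How far have the bonds come by then? The bond orders are of Wiberg's kind, in the IAO basis and the charges are IAO charges, at B3LYP-D3(BJ)/def2-SVP. The bond order of N8-C3 at the transition state, 0.41, is larger than that of C2-C4, 0.33. In terms of the whole journey, C2-C4 has made 34% of its change in bond order at the transition state, and N8-C3 has made 41% of its change in bond order. The two forming bonds have made 37% of their change in bond order on average. The two bonds drawn double in the reactants show a C2-N7 bond order of 1.41 and a C4-C3 bond order of 1.43. What about the course of the path as a whole? The path has a single stage, and along the path N8-C3 and C2-C4 change together. The blind forecast that the transition state would be early holds: the saddle point is early.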